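Which bonds have to be made and broken in `C[C:6]#[C:5]C.C[BH:3]C>>C/[C:6](=[CH:5]\C)[B:3](C)C`, and what does each molecule look like on the two sides?

As drawn, from left to right, this step is a hydroboration of an alkyne by a free monomeric borane, boron and hydrogen adding to one side over four centres.

C6-B3 and C5-H3 are the two new bonds on the product side, and B3-H3 is the one bond that is gone. The alkyne `C[C:6]#[C:5]C` has its carbon-carbon triple bond between C6 and C5, and each of these two atoms carries a methyl group. The borane `C[BH:3]C` is a boron atom, B3, holding two methyl groups and the hydrogen H3. The two molecules of the left side are one molecule on the right, `C/[CH:5]=[C:6](\C)[B:3](C)C`. In it C6-C5 is a double bond, drawn triple on the left. C6 bears B3 beside its methyl group, and C5 bears the former H3 beside its methyl group. As drawn, the methyl groups on C6 and C5 stand on one side of the double bond, with B3 and H3 on the other side.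

The level is B3LYP-D3(BJ)/def2-SVP in the gas phase, for geometries and harmonic frequencies too; throughout this class two molecules become one; both reaction energies are differences between the separate, relaxed molecules of the two sides, product side less reactant side. This step's reaction energy is -47.2 kcal/mol in electronic energy and -42.6 kcal/mol with zero-point energy: a correction of +4.6 kcal/mol. Joining two molecules into one turns part of their free motion into vibrations; each vibration holds zero-point energy even at absolute zero, and the product side carries more of that energy. Over 22,029 computed steps of every class in which two molecules become one (up to 28 non-hydrogen atoms), the median of the corrections is +4.5 kcal/mol and four in five fall between +3.4 kcal/mol and +5.6 kcal/mol; so a step of no known class is estimated by its electronic reaction energy plus 4.5 kcal/mol, with 1.1 kcal/mol as the margin. That count is mostly of cycloadditions, though, and a whole class of any kind can lie outside its margin. Among 104 counted steps of this class the median correction is +4.4 kcal/mol; +3.8 kcal/mol to +4.6 kcal/mol holds four in five; this step's own correction lies at the upper end of that range. With the class known, add 4.4 kcal/mol to a further step's electronic reaction energy to get the one with zero-point energy, with a margin of 0.6 kcal/mol, as far as that range reaches from the median; both margins are on the correction between the two kinds of energy, neither on the level's own error. On this step, by the count of molecules alone, -47.2 kcal/mol plus 4.5 kcal/mol gives -42.7 kcal/mol, 0.1 kcal/mol from the computed -42.6 kcal/mol: inside the count's margin of 1.1 kcal/mol. Worked with the class's median, -47.2 kcal/mol plus 4.4 kcal/mol comes to -42.8 kcal/mol, 0.2 kcal/mol from the computed -42.6 kcal/mol, inside the class's margin of 0.6 kcal/mol; on this step the rule by the count of molecules is the closer of the two.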